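Start with what sits on the reacting atoms. In the furan `CC(=O)N[c:6]1o[cH:1][cH:3][cH:2]1`, C6 carries the acetamido nitrogen and is joined to the ring oxygen; C1, on the other side of that oxygen, carries only hydrogen. In the acrylamide `NC(=O)[CH:8]=[CH2:5]`, C8 bears the primary amide group and C5 is a plain methylene end. Two bonds form, C6-C5 and C1-C8. The ring oxygen keeps both its carbon neighbours and ends up as a one-atom bridge in `CC(=O)N[C@]12C=C[C@H](O1)[C@@H](C(N)=O)C2`. The reacting atoms form a ring of six at the transition state, which is endo with the dienophile s-cis.

The forecaster reasoned that the acetamido nitrogen feeds electrons into the furan and that the amide group pulls them out of the alkene. It reasoned that this pairing should bring the frontier orbitals of the two partners close and should keep the climb moderate. The forecaster thought that joining C8 to C1 does not pair the best-suited ends, which should cost something. For the reaction energy, the forecaster argued that giving up the delocalisation of the furan would offset a good part of the gain from the new single bonds, so that the energy released should be clear but limited.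

To put a figure on the climb a convention is needed: barriers are counted from the separated molecules; unless something else is named they are given in electronic energy, in the gas phase, at ωB97M-V/def2-TZVP//B3LYP-D3(BJ)/def2-SVP. For this saddle point the calculation gives a barrier in electronic energy above the separated molecules at ωB97M-V/def2-TZVP//B3LYP-D3(BJ)/def2-SVP in the gas phase that comes to 18.4 kcal/mol. On the height of the climb, the blind forecast of 18.0 kcal/mol for the barrier in electronic energy above the separated molecules at ωB97M-V/def2-TZVP//B3LYP-D3(BJ)/def2-SVP in the gas phase came out 0.4 kcal/mol too low, which counts as a hit. Product against starting materials comes out as a reaction energy of -16.6 kcal/mol in electronic energy between the separate, relaxed molecules of the two sides at ωB97M-V/def2-TZVP//B3LYP-D3(BJ)/def2-SVP in the gas phase. The blind forecast of -15.0 kcal/mol for the reaction energy in electronic energy between the separate, relaxed molecules of the two sides at ωB97M-V/def2-TZVP//B3LYP-D3(BJ)/def2-SVP in the gas phase came out 1.6 kcal/mol too high, which counts as a hit.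

The same saddle point carries other figures once the kind of energy changes. Going from electronic energy to electronic energy with zero-point energy at B3LYP-D3(BJ)/def2-SVP in the gas phase raises the barrier, counted from the separated molecules, by 1.1 kcal/mol. The enthalpy of activation is the heat content of the transition state minus that of the starting materials, thermal energy of motion included. Going from electronic energy to enthalpy at B3LYP-D3(BJ)/def2-SVP in the gas phase moves the barrier, counted from the separated molecules, by 0.5 kcal/mol, which counts as about the same. The free energy is another matter, with a barrier in free energy (harmonic, 1 atm) above the separated molecules at ωB97M-V/def2-TZVP//B3LYP-D3(BJ)/def2-SVP in the gas phase that comes to 32.4 kcal/mol. Treating the low modes after Grimme leaves a barrier in free energy (low modes after Grimme, 1 atm) above the separated molecules at ωB97M-V/def2-TZVP//B3LYP-D3(BJ)/def2-SVP in the gas phase that comes to 33.4 kcal/mol. Changing the harmonic value to the other standard state yields a barrier in free energy (harmonic, 1 M) above the separated molecules at ωB97M-V/def2-TZVP//B3LYP-D3(BJ)/def2-SVP in the gas phase that comes to 30.6 kcal/mol.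

Last, the starting point of the count. The two partners form a complex on their way in, and from there the calculation finds a barrier in electronic energy above the complex of the two partners at ωB97M-V/def2-TZVP//B3LYP-D3(BJ)/def2-SVP in the gas phase that comes to 22.5 kcal/mol. In free energy the same zero has a barrier in free energy (harmonic, 1 atm) above the complex of the two partners at ωB97M-V/def2-TZVP//B3LYP-D3(BJ)/def2-SVP in the gas phase that comes to 25.1 kcal/mol.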